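`COC(=O)[C@@H](C)[c:2]1[n:8][s:9][c:7](=O)[o:6]1>>COC(=O)[C@@H](C)[C:2]#[N+:8][S-:9].O=[C:7]=[O:6]`

`COC(OC)[C@H](C)[c:2]1[n:8][s:9][c:7](=O)[o:6]1>>COC(OC)[C@H](C)[C:2]#[N+:8][S-:9].O=[C:7]=[O:6]`

Read from left to right, both reactions drawn here are of one class: each is a loss of carbon dioxide from a 1,3,4-oxathiazol-2-one to a nitrile sulfide.

One group separates the two structures: the methoxycarbonyl member carries a carbonyl carbon bearing a methoxy group, and the dimethoxymethyl member carries in its place a carbon bearing two methoxy groups and a hydrogen. In each member this group stands on a side-chain carbon that also bears a methyl group and a hydrogen. That side-chain carbon is bonded to C2, so the changed group sits on the atom next to a reacting atom, and none of its own bonds breaks. Each reactant contains a five-membered ring of two carbons, one nitrogen, one sulfur and one oxygen. Around the ring, C2 is bonded to N8, N8 to S9, S9 to C7, and C7 to O6, and O6 closes the ring at C2; C7 also carries a carbonyl oxygen outside the ring. In both members C2-O6 and S9-C7 break, and no bond forms. C7 departs with O6 and the carbonyl oxygen as carbon dioxide, in which C7-O6 is a double bond. The other product is the nitrile sulfide, with C2-N8 drawn as a triple bond, a positive formal charge on N8 and a negative one on S9; it keeps the side chain on C2.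

Which barrier is the lower is said only for gaps over 1.0 kcal/mol; a barrier means, for both members, the height above the reactant at its lowest located minimum; both kinds of energy are asked on one set of geometries, optimised at B3LYP-D3(BJ)/def2-SVP, with the harmonic frequencies from there; all barriers here come from one level, B3LYP-D3(BJ)/def2-SVP, in the gas phase; for the free energies every molecule counts as an ideal gas at 1 atm and 298.15 K.

In electronic energy the barrier is 35.0 kcal/mol for the methoxycarbonyl member and 31.0 kcal/mol for the dimethoxymethyl member; the gap is 4.0 kcal/mol, and the lower barrier is the dimethoxymethyl member's.

The methoxycarbonyl member's barrier stands at 31.5 kcal/mol and the dimethoxymethyl member's at 28.4 kcal/mol in free energy, a gap of 3.1 kcal/mol with the dimethoxymethyl member as the lower.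

From electronic energy to free energy the methoxycarbonyl member's barrier moves by -3.5 kcal/mol and the dimethoxymethyl member's by -2.6 kcal/mol; the gap between the two, counted as the dimethoxymethyl member's barrier less the methoxycarbonyl member's, changes from -4.0 kcal/mol to -3.1 kcal/mol, by 0.9 kcal/mol.

Among 189 counted pairs that 157 reactions of the class form, a single barrier moves by a median of 3.3 kcal/mol, the gap of a pair by a median of 0.2 kcal/mol, signs left aside; eight of ten gaps keep within 0.5 kcal/mol; the order that is called in electronic energy, in 73 pairs, stands in free energy in 64, is turned round in none and is too close to call in 9; the count holds this pair too.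

Should a further pair of this class come up, what the gap is in electronic energy serves as the estimate in free energy, and 0.5 kcal/mol is what eight of ten keep within; a single barrier is another matter: its median move, 3.3 kcal/mol, is at least twice the gap's, 0.2 kcal/mol; the 0.5 kcal/mol comes from the spread of the gaps' moves and holds nothing of the error of the harmonic treatment.

For this pair the gap's move is 0.9 kcal/mol: beyond the 0.5 kcal/mol of eight in ten; the order of the two holds, with the dimethoxymethyl member the lower in electronic energy as in free energy.

How often such an estimate holds was counted on some computed cases of the class; for further cases it may hold less often.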